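Which groups sit at the reacting atoms? The reaction as drawn is `c1ccc(-c2cccc[c:2]2[N+:1]#[C-:9])cc1>>c1ccc(-c2cccc[c:2]2[C:9]#[N:1])cc1`. C2 is a carbon of a benzene ring, and it bears the isocyano group through N1. One ring neighbour of C2 carries a phenyl group, joined by a single bond, and the other ring neighbour carries a hydrogen. C2 itself carries no hydrogen. As drawn, from left to right, this step is a rearrangement of an isocyanide to a nitrile.

How is the isocyano group built? It consists of two atoms, N1 and C9, joined by a triple bond. N1 is also bonded to C2 and carries a formal positive charge. C9 is the end of the group: N1 is its one neighbour, it bears no hydrogen, and it carries a formal negative charge.

Which bonds change? Two bonds do, and both involve C2. C2-N1 breaks and C2-C9 forms, so one bond is lost at this ring carbon and one is new there. N1 and C9 are joined by a triple bond on both sides as drawn.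

What else takes part? Each side holds one molecule, with the same atoms in the same number, so nothing joins and nothing leaves. The phenyl group, the hydrogens and the remaining ring carbons are drawn alike on both sides.

What is new in the product? The single bond C2-C9 ties the group to the ring through its carbon, and N1 is bonded to C9 alone, as the end atom of a cyano group. The formal charges of the reactant are gone.

B3LYP-D3(BJ)/def2-SVP for energies, geometries and harmonic frequencies alike, an ideal gas at 298.15 K and 1 atm; in this class one molecule passes through the saddle point, and barriers count from the reactant at its lowest located minimum. Added here are the changes in zero-point energy and thermal enthalpy and the entropy term, which is minus the temperature times the change in entropy. In electronic energy 42.2 kcal/mol, in free energy 40.8 kcal/mol: this reaction's correction comes to -1.4 kcal/mol. Over 192 counted reactions of the class: a median of -1.5 kcal/mol, -1.9 kcal/mol to -1.3 kcal/mol for four in five; here it lies inside that range. What to try on a further reaction of the class: take off 1.5 kcal/mol, allow a margin of 0.4 kcal/mol; at least four cases in five stayed inside that. Here: 42.2 kcal/mol less 1.5 kcal/mol leaves 40.7 kcal/mol, against 40.8 kcal/mol computed: 0.1 kcal/mol apart, inside the margin.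

How often such an estimate holds was counted on some computed cases of the class; for further cases it may hold less often.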